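What has to be known first is what sits on the reacting atoms. In the nitrone `C1C[N+:7]([O-:8])=[CH:3]C1`, C3 carries one hydrogen and a double bond to the positively charged N7, and N7 carries the negatively charged O8; C3 and N7 both belong to a five-membered ring. In the alkyne `c1cncc(C[C:4]#[CH:2])c1`, C2 is the terminal carbon with its hydrogen, and C4 carries a methylene group that links it to a pyridine ring. The product is `c1cncc(C[C:4]2=[CH:2][C@H:3]3CCC[N:7]3[O:8]2)c1`. It keeps the old five-membered ring and has a second five-membered ring fused onto it. Two bonds form, C3-C2 and O8-C4, while C3-N7 drops to a single bond and C2-C4 drops to a double bond.

As drawn, from left to right, this step is a 1,3-dipolar cycloaddition of a nitrone to an alkyne.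

How high should the barrier be? The forecaster reasoned that alkynes were somewhat slower partners for nitrones than activated alkenes. It judged this terminal alkyne unactivated. It thought the cyclic nitrone reactive because its geometry was locked in the reactive form. And how much energy should the step release? The forecaster reasoned that trading the triple bond and the nitrone pi system for two new single bonds and a double bond would be strongly downhill. It expected the weak nitrogen-oxygen bond to hold that gain back.

A height means nothing until its convention is fixed: the level is ωB97M-V/def2-TZVP//B3LYP-D3(BJ)/def2-SVP in the gas phase, the energies are given in electronic energy and a barrier is counted from the separated molecules, unless something else is named. On that footing the calculation has a barrier that comes to 9.3 kcal/mol above the separated molecules, in electronic energy at ωB97M-V/def2-TZVP//B3LYP-D3(BJ)/def2-SVP in the gas phase. The blind forecast of 15.0 kcal/mol for the barrier in electronic energy above the separated molecules at ωB97M-V/def2-TZVP//B3LYP-D3(BJ)/def2-SVP in the gas phase came out 5.7 kcal/mol too high.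

But is a bare electronic energy the right quantity to quote? Zero-point energy is the vibrational energy that a molecule keeps even in its lowest state, and a bare electronic energy leaves it out. The saddle point then shows a barrier that comes to 10.5 kcal/mol above the separated molecules, in electronic energy with zero-point energy at ωB97M-V/def2-TZVP//B3LYP-D3(BJ)/def2-SVP in the gas phase. Enthalpy is next, with a barrier that comes to 10.0 kcal/mol above the separated molecules, in enthalpy at ωB97M-V/def2-TZVP//B3LYP-D3(BJ)/def2-SVP in the gas phase. What does free energy say? The computed answer is a barrier that comes to 24.0 kcal/mol above the separated molecules, in free energy (harmonic, 1 atm) at ωB97M-V/def2-TZVP//B3LYP-D3(BJ)/def2-SVP in the gas phase. How much hangs on the low modes? Their treatment after Grimme brings a barrier that comes to 24.5 kcal/mol above the separated molecules, in free energy (low modes after Grimme, 1 atm) at ωB97M-V/def2-TZVP//B3LYP-D3(BJ)/def2-SVP in the gas phase. And the standard state? The answer here is a barrier that comes to 22.6 kcal/mol above the separated molecules, in free energy (low modes after Grimme, 1 M) at ωB97M-V/def2-TZVP//B3LYP-D3(BJ)/def2-SVP in the gas phase.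

One question remains open: from where is the count made? The two partners can first settle into a complex, the minimum at the reactant end of the path. Taken from there, the electronic energy shows a barrier that comes to 18.7 kcal/mol above the complex of the two partners, in electronic energy at ωB97M-V/def2-TZVP//B3LYP-D3(BJ)/def2-SVP in the gas phase. The free energy shows a barrier that comes to 20.3 kcal/mol above the complex of the two partners, in free energy (low modes after Grimme, 1 M) at ωB97M-V/def2-TZVP//B3LYP-D3(BJ)/def2-SVP in the gas phase.

How far apart do the two zeros lie? Counted from the complex of the two partners the barrier in electronic energy at B3LYP-D3(BJ)/def2-SVP in the gas phase is 12.5 kcal/mol higher than counted from the separated molecules. The depth of the complex is no sharp number here: in a double-zeta basis close partners borrow each other's basis functions, and that lowers both the complex and the transition state by a few kcal/mol against the separated molecules.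

Where does the step lead? The two ends of the path show a reaction energy that comes to -43.7 kcal/mol between the minima at the two ends of the path, in electronic energy at ωB97M-V/def2-TZVP//B3LYP-D3(BJ)/def2-SVP in the gas phase. The geometry method gives a reaction energy that comes to -39.9 kcal/mol between the minima at the two ends of the path, in electronic energy at B3LYP-D3(BJ)/def2-SVP in the gas phase. The free molecules show a reaction energy that comes to -52.8 kcal/mol between the separate, relaxed molecules of the two sides, in electronic energy at ωB97M-V/def2-TZVP//B3LYP-D3(BJ)/def2-SVP in the gas phase. The blind forecast of -38.0 kcal/mol for the reaction energy in electronic energy between the separate, relaxed molecules of the two sides at ωB97M-V/def2-TZVP//B3LYP-D3(BJ)/def2-SVP in the gas phase came out 14.8 kcal/mol too high.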